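Let us start with what stands on the reacting atoms in `CS[c:2]1o[cH:6][cH:4][cH:9]1.C[C:3](C(=O)C(F)(F)F)=[CH2:7]>>CS[C@@:2]12O[C@@H:6]([CH:4]=[CH:9]1)[C@:3](C)(C(=O)C(F)(F)F)[CH2:7]2`. The five-membered ring on the left has one oxygen, and C2 and C6 are the two carbons next to it. C2 carries a methylthio group, while C6 carries a hydrogen. On the other molecule, C3 bears a methyl group and a trifluoroacetyl group, and C7 is a methylene end. So the two ends of that carbon-carbon double bond carry different groups, and so do the two ring carbons next to the oxygen.

Reading from left to right, C2-C7 forms and C6-C3 forms, which joins the two molecules at both ends and leaves the ring oxygen bridging C2 and C6. C7-C3 drops to a single bond, C2-C9 and C4-C6 drop to single bonds as well, and C9-C4 rises to a double bond. The step drawn here, read from left to right, is a Diels-Alder reaction.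

We have one set of structures to talk about. The saddle point and the minima on both sides are optimised at B3LYP-D3(BJ)/def2-SVP, and every other level here is a single point on those structures. At the saddle point the reacting atoms form a ring of six atoms, and its shape is exo, with the trifluoroacetyl group as the reference group. The carbonyl group on C3 is s-cis: its oxygen is on the same side of its bond to C3 as the double bond C7-C3. How high is the barrier at the level of the optimisation? What do the three further levels give for this saddle point, and how far does each stand from the first?

Unless something else is named, an energy here is an electronic energy at B3LYP-D3(BJ)/def2-SVP in the gas phase and a barrier is counted from the separated molecules. For this step the calculation gives a barrier of 12.0 kcal/mol at B3LYP-D3(BJ)/def2-SVP in the gas phase, in electronic energy, above the separated molecules. The first single point we look at yields a barrier of 14.8 kcal/mol at M06-2X/6-311+G(d,p)//B3LYP-D3(BJ)/def2-SVP in the gas phase, in electronic energy, above the separated molecules. Next on the board we write a barrier of 18.2 kcal/mol at M06-2X/def2-TZVP//B3LYP-D3(BJ)/def2-SVP in the gas phase, in electronic energy, above the separated molecules. The last entry in our column is a barrier of 17.8 kcal/mol at ωB97M-V/def2-TZVP//B3LYP-D3(BJ)/def2-SVP in the gas phase, in electronic energy, above the separated molecules.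

Now the far end of the path: where does the bridged product stand against the two starting molecules? We start with a reaction energy of -7.2 kcal/mol at B3LYP-D3(BJ)/def2-SVP in the gas phase, in electronic energy, between the separate, relaxed molecules of the two sides. Next comes a reaction energy of -10.7 kcal/mol at M06-2X/6-311+G(d,p)//B3LYP-D3(BJ)/def2-SVP in the gas phase, in electronic energy, between the separate, relaxed molecules of the two sides. Then we have a reaction energy of -6.7 kcal/mol at M06-2X/def2-TZVP//B3LYP-D3(BJ)/def2-SVP in the gas phase, in electronic energy, between the separate, relaxed molecules of the two sides. The column closes with a reaction energy of -11.7 kcal/mol at ωB97M-V/def2-TZVP//B3LYP-D3(BJ)/def2-SVP in the gas phase, in electronic energy, between the separate, relaxed molecules of the two sides.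

Back to the saddle point, and to the distance between each barrier and the one from the optimisation. We keep the same order on the board. Set against B3LYP-D3(BJ)/def2-SVP, M06-2X/6-311+G(d,p)//B3LYP-D3(BJ)/def2-SVP raises the barrier, counted from the separated molecules, by 2.8 kcal/mol; both barriers are in electronic energy in the gas phase. For the next entry, set against B3LYP-D3(BJ)/def2-SVP, M06-2X/def2-TZVP//B3LYP-D3(BJ)/def2-SVP raises the barrier, counted from the separated molecules, by 6.2 kcal/mol; both barriers are in electronic energy in the gas phase. And for the last entry, set against B3LYP-D3(BJ)/def2-SVP, ωB97M-V/def2-TZVP//B3LYP-D3(BJ)/def2-SVP raises the barrier, counted from the separated molecules, by 5.8 kcal/mol; both barriers are in electronic energy in the gas phase.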